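`CC[S:2][O:4][CH2:7][C:8]#[C:1]C(F)F`

Start with the chain as drawn. Sulfur S2 carries an ethyl group and is bonded to O4. O4 is bonded to the methylene carbon C7, C7 is bonded to the alkyne carbon C8, and the other alkyne carbon, C1, carries a difluoromethyl group. The reaction as drawn is `CC[S:2][O:4][CH2:7][C:8]#[C:1]C(F)F>>CC[S@:2](=[O:4])[C:1](C(F)F)=[C:8]=[CH2:7]`. One bond forms, C1-S2, and one breaks, C7-O4. O4-S2 rises to a double bond, C8-C7 gains double-bond character, C1-C8 drops from a triple to a double bond, and the product is an allene at C1, C8 and C7. The step drawn here, read from left to right, is a [2,3]-sigmatropic rearrangement of a propargylic sulfenate to an allenyl sulfoxide.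

The saddle point and the minima on both sides were optimised at B3LYP-D3(BJ)/def2-SVP; every other level used here is a single point on those geometries. At the saddle point the reacting atoms form a ring of five atoms. My questions are plain ones. How high is the barrier for this step, how far does that number differ from level to level, and what reaction energy does each level give? What follows is electronic energy at B3LYP-D3(BJ)/def2-SVP in the gas phase, with each barrier counted from the reactant at its lowest located minimum, wherever nothing else is named. The geometry's own level has a 15.7 kcal/mol barrier in electronic energy above the reactant at its lowest located minimum at B3LYP-D3(BJ)/def2-SVP in the gas phase.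

Now the five other levels, taken by name. The first single point brings an 18.9 kcal/mol barrier in electronic energy above the reactant at its lowest located minimum at M06-2X/6-31G(d)//B3LYP-D3(BJ)/def2-SVP in the gas phase. Next comes a 13.9 kcal/mol barrier in electronic energy above the reactant at its lowest located minimum at PBE0-D3(BJ)/def2-SVP//B3LYP-D3(BJ)/def2-SVP in the gas phase. Its partner with the other basis set returns an 8.0 kcal/mol barrier in electronic energy above the reactant at its lowest located minimum at PBE0-D3(BJ)/def2-TZVP//B3LYP-D3(BJ)/def2-SVP in the gas phase. The next pair opens with a 16.5 kcal/mol barrier in electronic energy above the reactant at its lowest located minimum at ωB97X-D/6-311+G(d,p)//B3LYP-D3(BJ)/def2-SVP in the gas phase. That pair closes with a 13.2 kcal/mol barrier in electronic energy above the reactant at its lowest located minimum at ωB97X-D/def2-TZVP//B3LYP-D3(BJ)/def2-SVP in the gas phase.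

Now the product against the reactant, with the levels in the same order. The geometry's own level has a reaction energy of 1.1 kcal/mol in electronic energy between the reactant and the product, each at its lowest located minimum at B3LYP-D3(BJ)/def2-SVP in the gas phase. The first single point brings a reaction energy of 3.1 kcal/mol in electronic energy between the reactant and the product, each at its lowest located minimum at M06-2X/6-31G(d)//B3LYP-D3(BJ)/def2-SVP in the gas phase. Next comes a reaction energy of -0.2 kcal/mol in electronic energy between the reactant and the product, each at its lowest located minimum at PBE0-D3(BJ)/def2-SVP//B3LYP-D3(BJ)/def2-SVP in the gas phase. Its partner with the other basis set returns a reaction energy of -11.6 kcal/mol in electronic energy between the reactant and the product, each at its lowest located minimum at PBE0-D3(BJ)/def2-TZVP//B3LYP-D3(BJ)/def2-SVP in the gas phase. The next pair opens with a reaction energy of 0.0 kcal/mol in electronic energy between the reactant and the product, each at its lowest located minimum at ωB97X-D/6-311+G(d,p)//B3LYP-D3(BJ)/def2-SVP in the gas phase. That pair closes with a reaction energy of -8.7 kcal/mol in electronic energy between the reactant and the product, each at its lowest located minimum at ωB97X-D/def2-TZVP//B3LYP-D3(BJ)/def2-SVP in the gas phase.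

How far does each barrier stand from the value at the geometry's own level? Taking the levels in turn, from B3LYP-D3(BJ)/def2-SVP to M06-2X/6-31G(d)//B3LYP-D3(BJ)/def2-SVP the barrier, counted from the reactant at its lowest located minimum, rises by 3.2 kcal/mol; both barriers are in electronic energy in the gas phase. Next, from B3LYP-D3(BJ)/def2-SVP to PBE0-D3(BJ)/def2-SVP//B3LYP-D3(BJ)/def2-SVP the barrier, counted from the reactant at its lowest located minimum, falls by 1.8 kcal/mol; both barriers are in electronic energy in the gas phase. Then, from B3LYP-D3(BJ)/def2-SVP to PBE0-D3(BJ)/def2-TZVP//B3LYP-D3(BJ)/def2-SVP the barrier, counted from the reactant at its lowest located minimum, falls by 7.7 kcal/mol; both barriers are in electronic energy in the gas phase. For the next pair, from B3LYP-D3(BJ)/def2-SVP to ωB97X-D/6-311+G(d,p)//B3LYP-D3(BJ)/def2-SVP the barrier, counted from the reactant at its lowest located minimum, moves by 0.8 kcal/mol: the two values count as about the same; both barriers are in electronic energy in the gas phase. Finally, from B3LYP-D3(BJ)/def2-SVP to ωB97X-D/def2-TZVP//B3LYP-D3(BJ)/def2-SVP the barrier, counted from the reactant at its lowest located minimum, falls by 2.5 kcal/mol; both barriers are in electronic energy in the gas phase.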